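Student: In the break-up of `C=CC(=C)C(C)(C)C` into `C=C(C)C` and `C=C=CC`, where along the way do the bonds change, and how high is the hill?

Tutor: Start with the ring of atoms in which everything happens. Go round it with the labelled reaction in hand: `C=[C:7]([CH:9]=[CH2:2])[C:4](C)(C)[CH3:3]>>C[C:4](C)=[CH2:3].C=[C:7]=[CH:9][CH3:2]`. From H3 step to C3, the methyl carbon that carries it, then to the quaternary carbon C4, then to C7, then to C9, then to the terminal methylene carbon C2, and from there across open space to H3 again. That makes six atoms, and they are the ring of the transition state.

Now read off what must happen in that ring. C3-H3 breaks. C4-C7 breaks, and this divides the molecule into two fragments. C2-H3 forms, which turns the methylene end into a methyl group. Around these three events the drawn double bonds shift. C4-C3 rises to a double bond, giving the alkene fragment. C7-C9 rises to a double bond, and C7 keeps its own methylene group, so the second fragment carries two double bonds on one carbon. C9-C2 drops to a single bond.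

The drawing leaves several things open. Does the path run through an intermediate or in one go? Where on the path does the transition state lie? How far has the hydrogen come there, seen from the carbon it leaves and from the carbon it joins? And how high is the barrier?

Two conventions come before any value. For the energies, the level is B3LYP-D3(BJ)/def2-SVP in the gas phase and the energies are given in electronic energy, unless something else is named; a barrier is counted from the minimum at the reactant end of the path. For the bonds, by bond order is meant the Wiberg bond order in the IAO basis, by charge the IAO charge.

We walk from the reactant end. Look at the gap between C2 and H3, at the bond that holds the hydrogen, and at the bond that joins the two fragments: 2% into the stretch of the path in which the bonds change, the electronic energy at B3LYP-D3(BJ)/def2-SVP in the gas phase stands at 24.7 kcal/mol above the minimum at the reactant end of the path; C2-H3 is 1.96 Å long (bond order 0.04), C3-H3 is 1.09 Å long (0.92), C4-C7 is 1.75 Å long (0.89).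

As for the shape of the whole journey, the path runs in one stage.

Next, watch for the top. In the calculation, the transition state comes at 58% of the stretch of the path in which the bonds change, and judged by how far the bond changes have come, the transition state is central. What about the hydrogen there, caught between its two carbons? At that place C3-H3 and C2-H3 are about equally far along at the transition state. For each of the three bonds you can also ask where its own midpoint is passed. The computed path says that C4-C7 is half changed at 52% of the stretch of the path in which the bonds change, that C3-H3 is half changed at 57% of that stretch, and that C2-H3 is half changed at 58% of that stretch.

Now the height. The top of this path corresponds to a barrier of 65.7 kcal/mol in electronic energy above the minimum at the reactant end of the path at B3LYP-D3(BJ)/def2-SVP in the gas phase. A single-point energy on the same geometries yields a barrier of 73.8 kcal/mol in electronic energy above the minimum at the reactant end of the path at ωB97M-V/def2-TZVP//B3LYP-D3(BJ)/def2-SVP in the gas phase.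

Finally, cross to the product side and look at the same three distances once again, with an eye on H3 between its two carbons and on the space between C4 and C7: 75% into the stretch of the path in which the bonds change, the electronic energy at B3LYP-D3(BJ)/def2-SVP in the gas phase stands at 59.0 kcal/mol above the minimum at the reactant end of the path; C2-H3 is 1.14 Å long (bond order 0.79), C3-H3 is 1.71 Å long (0.14), C4-C7 is 2.39 Å long (0.15).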